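I begin with the drawing: `COC(=O)[C@@]1(F)C[C@H:1]2[CH:6]=[CH:4][C@@H:9]1[C:5](=O)[O:8]2>>O=[C:5]=[O:8].COC(=O)[C@@]1(F)C[CH:1]=[CH:6][CH:4]=[CH:9]1`. C9 carries one hydrogen, and its neighbour in the ring bears fluorine and the ester group. C1 carries O8 and one hydrogen, and a methylene stands beside it. C5 is bonded to C9 and O8 and carries a carbonyl oxygen. C4 and C6 are the two ends of the ring double bond. The right side shows carbon dioxide and a ring with two double bonds.

Now I commit to the bonds. C9-C5 breaks and C1-O8 breaks. C4-C6 drops to a single bond. C9-C4 rises to a double bond, and C6-C1 rises to a double bond. O8-C5 rises to a double bond as well.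

The step drawn here, read from left to right, is a retro-Diels-Alder loss of carbon dioxide from the bicyclic adduct of a 2-pyrone and an alkene.

Before any number, I ask what a forecaster would say from the structures alone. The forecaster reasoned that carbon dioxide and a conjugated diene would make the reaction run downhill. The forecaster thought the gain would stay limited because two sigma bonds would be traded for pi bonds. The forecaster judged that the carbon bearing fluorine and the ester group would lower the barrier a little.

How high is the climb? I fix my convention. Unless the sentence names something else, read every energy as electronic energy at ωB97M-V/def2-TZVP on geometries from B3LYP-D3(BJ)/def2-SVP in the gas phase and every barrier as measured from the reactant at its lowest located minimum. The climb to the saddle point comes out as a barrier of 37.5 kcal/mol in electronic energy above the reactant at its lowest located minimum at ωB97M-V/def2-TZVP//B3LYP-D3(BJ)/def2-SVP in the gas phase. The blind forecast of 31.0 kcal/mol for the barrier in electronic energy above the reactant at its lowest located minimum at ωB97M-V/def2-TZVP//B3LYP-D3(BJ)/def2-SVP in the gas phase came out 6.5 kcal/mol too low.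

That bare electronic figure is my anchor. I go through the kinds of energy one at a time. Zero-point energy goes in next, and I get a barrier of 34.9 kcal/mol in electronic energy with zero-point energy above the reactant at its lowest located minimum at ωB97M-V/def2-TZVP//B3LYP-D3(BJ)/def2-SVP in the gas phase. Enthalpy comes next, with a barrier of 35.2 kcal/mol in enthalpy above the reactant at its lowest located minimum at ωB97M-V/def2-TZVP//B3LYP-D3(BJ)/def2-SVP in the gas phase. Then I reach free energy and note a barrier of 34.6 kcal/mol in free energy (harmonic, 1 atm) above the reactant at its lowest located minimum at ωB97M-V/def2-TZVP//B3LYP-D3(BJ)/def2-SVP in the gas phase.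

Grimme's treatment of low modes gives each vibration an entropy between that of a harmonic oscillator and that of a free rotor, with softer vibrations closer to the rotor, while zero-point energy and enthalpy stay harmonic. That treatment gives me a barrier of 34.6 kcal/mol in free energy (low modes after Grimme, 1 atm) above the reactant at its lowest located minimum at ωB97M-V/def2-TZVP//B3LYP-D3(BJ)/def2-SVP in the gas phase. Now the standard state, and I note a barrier of 34.6 kcal/mol in free energy (low modes after Grimme, 1 M) above the reactant at its lowest located minimum at ωB97M-V/def2-TZVP//B3LYP-D3(BJ)/def2-SVP in the gas phase.

Next I keep the geometries and change the method. Level after level on the same structures (the saddle point and the minima on both sides, from B3LYP-D3(BJ)/def2-SVP), the barrier in electronic energy above the reactant at its lowest located minimum in the gas phase reads 30.6 kcal/mol at B3LYP-D3(BJ)/def2-SVP, 38.0 kcal/mol at M06-2X/def2-TZVP, 34.0 kcal/mol at PBE0-D3(BJ)/def2-TZVP, 37.8 kcal/mol at ωB97X-D/def2-SVP and 37.5 kcal/mol at ωB97M-V/def2-TZVP. I take the shifts one at a time. In electronic energy in the gas phase, the change from B3LYP-D3(BJ)/def2-SVP to PBE0-D3(BJ)/def2-TZVP//B3LYP-D3(BJ)/def2-SVP raises the barrier, counted from the reactant at its lowest located minimum, by 3.4 kcal/mol. Next, in electronic energy in the gas phase, the change from B3LYP-D3(BJ)/def2-SVP to ωB97X-D/def2-SVP//B3LYP-D3(BJ)/def2-SVP raises the barrier, counted from the reactant at its lowest located minimum, by 7.2 kcal/mol. Then, in electronic energy in the gas phase, the change from B3LYP-D3(BJ)/def2-SVP to M06-2X/def2-TZVP//B3LYP-D3(BJ)/def2-SVP raises the barrier, counted from the reactant at its lowest located minimum, by 7.4 kcal/mol.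

Solvent comes now, one continuum at a time. At B3LYP-D3(BJ)/def2-SVP, in electronic energy, a conductor-like polarizable continuum model of acetonitrile in place of the gas phase lowers the barrier, counted from the reactant at its lowest located minimum, by 1.8 kcal/mol. Likewise, at B3LYP-D3(BJ)/def2-SVP, in electronic energy, the SMD (solvation model based on density) continuum model of acetonitrile in place of the gas phase lowers the barrier, counted from the reactant at its lowest located minimum, by 1.6 kcal/mol. Then, at B3LYP-D3(BJ)/def2-SVP, in electronic energy, a conductor-like polarizable continuum model of toluene in place of the gas phase moves the barrier, counted from the reactant at its lowest located minimum, by 0.9 kcal/mol: the two values count as about the same. Next, at B3LYP-D3(BJ)/def2-SVP, in electronic energy, the SMD (solvation model based on density) continuum model of toluene in place of the gas phase moves the barrier, counted from the reactant at its lowest located minimum, by 0.8 kcal/mol: the two values count as about the same.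

I turn to where the step leads. The path ends on a reaction energy that comes to -7.2 kcal/mol in electronic energy between the minima at the two ends of the path at ωB97M-V/def2-TZVP//B3LYP-D3(BJ)/def2-SVP in the gas phase. I also note a reaction energy that comes to -10.6 kcal/mol in electronic energy between the minima at the two ends of the path at B3LYP-D3(BJ)/def2-SVP in the gas phase. The separate molecules show a reaction energy that comes to -3.1 kcal/mol in electronic energy between the separate, relaxed molecules of the two sides at ωB97M-V/def2-TZVP//B3LYP-D3(BJ)/def2-SVP in the gas phase. The blind forecast of -14.0 kcal/mol for the reaction energy in electronic energy between the separate, relaxed molecules of the two sides at ωB97M-V/def2-TZVP//B3LYP-D3(BJ)/def2-SVP in the gas phase came out 10.9 kcal/mol too low.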